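Question: for the cycloaddition of `C=CC(=C)C1CC1` with `N#C/C=C/Cl`, what does the phrase "the barrier" mean, and which values can it take?

The structures as drawn come first. In the diene `C1CC1[C:1]([CH:9]=[CH2:8])=[CH2:4]` the inner carbon C1 carries a cyclopropyl group, while C4 and C8 are methylene ends. In the dienophile `N#C/[CH:2]=[CH:3]/Cl` the cyano group sits on C2 and the chlorine on C3, on opposite sides of the double bond. The new bonds C8-C2 and C4-C3 form. C9-C1 rises to a double bond, and each of C8-C9, C1-C4 and C2-C3 drops to a single bond. The product `N#C[C@H]1CC=C(C2CC2)C[C@@H]1Cl` contains a six-membered ring. The reacting atoms make a ring of six at the transition state, whose shape is exo.

The forecaster reasoned that the cyclopropyl group should make the diene slightly more nucleophilic. It reasoned that the cyano group would be the main accelerating influence, and that the chlorine would not help much. The forecaster expected the exo barrier to lie only slightly above that of a parent activated dienophile. For the reaction energy, the forecaster argued that trading two pi bonds for two sigma bonds should release about the usual amount for making a cyclohexene.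

One convention is needed now: unless something else is named, an energy here is an electronic energy at ωB97M-V/def2-TZVP on geometries from B3LYP-D3(BJ)/def2-SVP in the gas phase, and a barrier is counted from the separated molecules. The saddle point then stands at a barrier in electronic energy above the separated molecules at ωB97M-V/def2-TZVP//B3LYP-D3(BJ)/def2-SVP in the gas phase that comes to 18.5 kcal/mol. On this number, the blind forecast of 18.0 kcal/mol for the barrier in electronic energy above the separated molecules at ωB97M-V/def2-TZVP//B3LYP-D3(BJ)/def2-SVP in the gas phase came out 0.5 kcal/mol too low, which counts as a hit. For the two sides of the equation the calculation yields a reaction energy of -50.8 kcal/mol in electronic energy between the separate, relaxed molecules of the two sides at ωB97M-V/def2-TZVP//B3LYP-D3(BJ)/def2-SVP in the gas phase. The blind forecast of -39.0 kcal/mol for the reaction energy in electronic energy between the separate, relaxed molecules of the two sides at ωB97M-V/def2-TZVP//B3LYP-D3(BJ)/def2-SVP in the gas phase came out 11.8 kcal/mol too high.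

Next, the kind of energy. With vibrations included, going from electronic energy to electronic energy with zero-point energy at B3LYP-D3(BJ)/def2-SVP in the gas phase raises the barrier, counted from the separated molecules, by 1.5 kcal/mol. One kind further, going from electronic energy to enthalpy at B3LYP-D3(BJ)/def2-SVP in the gas phase moves the barrier, counted from the separated molecules, by 0.8 kcal/mol, which counts as about the same. The free energy of activation is what separates the transition state from the chosen starting point on the scale that enters the rate constant. Its harmonic form appears as a barrier in free energy (harmonic, 1 atm) above the separated molecules at ωB97M-V/def2-TZVP//B3LYP-D3(BJ)/def2-SVP in the gas phase that comes to 33.2 kcal/mol. With the other treatment of low modes and the other standard state, the same saddle point has a barrier in free energy (low modes after Grimme, 1 M) above the separated molecules at ωB97M-V/def2-TZVP//B3LYP-D3(BJ)/def2-SVP in the gas phase that comes to 31.9 kcal/mol.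

Finally, the starting point of the count. The two partners can form a complex, and the climb from there is a barrier in electronic energy above the complex of the two partners at ωB97M-V/def2-TZVP//B3LYP-D3(BJ)/def2-SVP in the gas phase that comes to 21.5 kcal/mol. On the geometry level itself, counted from the complex of the two partners the barrier in electronic energy at B3LYP-D3(BJ)/def2-SVP in the gas phase is 4.7 kcal/mol higher than counted from the separated molecules. One caution: in a basis of this size each partner borrows the other's basis functions once the two are close, which lowers the complex and the transition state by a few kcal/mol against the separated molecules (basis-set superposition).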